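Let us start with what is on the board. The first partner is `c1ccc([N+:5](=[CH2:2])[O-:7])cc1`, a nitrone: C2 carries two hydrogens and nothing else, N5 next to it carries a phenyl group and the positive formal charge, and O7 is bonded to N5 and bears the negative formal charge. The second partner is `CC[C:6]#[CH:1]`, a terminal alkyne: C6 carries an ethyl group and C1 carries a single hydrogen. The two ends of the nitrone are a methylene carbon and an oxygen, and the two ends of the alkyne are a substituted carbon and a carbon with one hydrogen. That gives us a fork, with two ways of joining them.

One way is the path we call substituted carbon at carbon, `c1ccc([N+:5](=[CH2:2])[O-:7])cc1.CC[C:6]#[CH:1]>>CC[C:6]1=[CH:1][O:7][N:5](c2ccccc2)[CH2:2]1`, where C2-C6 forms and O7-C1 forms, ending at `CCC1=CON(c2ccccc2)C1`. The other is the path we call substituted carbon at oxygen, `c1ccc([N+:5](=[CH2:2])[O-:7])cc1.CC[C:6]#[CH:1]>>CC[C:6]1=[CH:1][CH2:2][N:5](c2ccccc2)[O:7]1`, where C2-C1 forms and O7-C6 forms, ending at `CC[C:6]1=[CH:1][CH2:2][N:5](c2ccccc2)[O:7]1`. Each product has a five-membered ring holding C1, C2, N5, O7 and C6. On each path C2-N5 drops to a single bond, and the triple bond of the alkyne becomes a double bond in the ring.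

What can we say from the structures alone? The forecaster mistakenly reasoned that the occupied orbital of the nitrone would have its larger coefficient on C2, though in a nitrone the larger one is on the oxygen. It reasoned that the empty orbital of the alkyne would be larger on C1. Matching those assumed coefficients would pair C2 with C1 and send O7 to C6. The forecaster thought that the ethyl group would also sit more comfortably beside the small oxygen than beside C2. It judged that an alkyl group would polarize the alkyne only weakly, and that the difference would stay short of dramatic. The forecaster expected that the substituted carbon at oxygen path would still have the lower barrier.

Unless the sentence names something else, read every energy as electronic energy at ωB97M-V/def2-TZVP on geometries from B3LYP-D3(BJ)/def2-SVP in the gas phase and every barrier as measured from the separated molecules. On the ordering of the two barriers, the blind forecast that the substituted carbon at oxygen path would have the lower barrier holds: the barrier in electronic energy above the separated molecules at ωB97M-V/def2-TZVP//B3LYP-D3(BJ)/def2-SVP in the gas phase on the substituted carbon at oxygen path, 9.8 kcal/mol, is lower than that on the substituted carbon at carbon path, 12.1 kcal/mol. The blind forecast of 2.0 kcal/mol for the gap by which the substituted carbon at oxygen path would lie below the other, both barriers taken in electronic energy above the separated molecules at ωB97M-V/def2-TZVP//B3LYP-D3(BJ)/def2-SVP in the gas phase, came out 0.3 kcal/mol too small, which counts as a hit.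

Now we walk each path up to its transition state. By bond order is meant the Wiberg bond order in the IAO basis, by charge the IAO charge, at B3LYP-D3(BJ)/def2-SVP. In both transition states the reacting atoms form a ring of five atoms. We take the substituted carbon at carbon path to begin with. C2-C6 has covered 33% of the way to its product bond order at the transition state of the substituted carbon at carbon path, and O7-C1 has covered 26% of the way to its product bond order. Next we take the substituted carbon at oxygen path. C2-C1 has covered 32% of the way to its product bond order at the transition state of the substituted carbon at oxygen path, and O7-C6 has covered 23% of the way to its product bond order. Placing the two saddle points on their paths, the transition state is early in both paths.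

We can now write the comparison on the board. The substituted carbon at oxygen path is favoured over the substituted carbon at carbon path, of the paths computed, and the barrier in electronic energy above the separated molecules at ωB97M-V/def2-TZVP//B3LYP-D3(BJ)/def2-SVP in the gas phase of the substituted carbon at carbon path lies 2.3 kcal/mol above that of the substituted carbon at oxygen path.

What do the reacting atoms look like at the two transition states? At the nitrone carbon, the charge on C2 at the transition state of the substituted carbon at oxygen path, -0.18 e, and that at the transition state of the substituted carbon at carbon path, -0.19 e, are about the same. At the nitrone oxygen we have O7 with a charge of -0.46 e at the transition state of the substituted carbon at oxygen path, beside O7 with a charge of -0.44 e at the transition state of the substituted carbon at carbon path. Across the alkyne carbons, the substituted carbon at oxygen path shows C1 with a charge of -0.28 e at the transition state of the substituted carbon at oxygen path and C6 with a charge of 0.03 e. The substituted carbon at carbon path shows C6 with a charge of -0.07 e at the transition state of the substituted carbon at carbon path and C1 with a charge of -0.18 e.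

For the two products, the reaction energy in electronic energy between the separate, relaxed molecules of the two sides at ωB97M-V/def2-TZVP//B3LYP-D3(BJ)/def2-SVP in the gas phase on the substituted carbon at oxygen path, -54.9 kcal/mol, is lower than that on the substituted carbon at carbon path, -51.6 kcal/mol. One more look at the barriers belongs on the board, with the geometry level beside the other: the barrier in electronic energy above the separated molecules at B3LYP-D3(BJ)/def2-SVP in the gas phase on the substituted carbon at carbon path, 6.9 kcal/mol, is higher than that on the substituted carbon at oxygen path, 4.8 kcal/mol.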